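`[N-:2]=[N+:8]=[O:9].CC(C)(C)O[C:7](C)=[CH2:4]>>CC(C)(C)O[C@:7]1(C)[N:2]=[N:8][O:9][CH2:4]1`

`[N-:2]=[N+:8]=[O:9].C[C:7](CC#N)=[CH2:4]>>C[C@:7]1(CC#N)[N:2]=[N:8][O:9][CH2:4]1`

Each of the two reactions drawn here, read from left to right, is a 1,3-dipolar cycloaddition of nitrous oxide to an alkene.

In both the tert-butoxy member and the cyanomethyl member, the partner on the left is the same: nitrous oxide, a chain of three atoms, N2, N8 and O9, with the negative charge drawn on N2 and the positive charge on N8. The alkene is built the same way in both: a methylene end, C4, double-bonded to C7, and C7 carries a methyl group. Two new bonds form in each reaction: O9-C4 and N2-C7. Nothing is drawn as breaking. The C4-C7 bond drops to a single bond, and the O9-N8 bond drops to a single bond as well.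

The one change between the two sits on C7, an atom that gains a bond. In the tert-butoxy member, C7 carries a tert-butoxy group, attached through its oxygen. In the cyanomethyl member, C7 carries a cyanomethyl group, attached through its methylene carbon, with the cyano group on that carbon. Each product is a ring of five atoms, C4, C7, N2, N8 and O9, with a double bond between N2 and N8. C7 ends up with four different neighbours: N2, C4, the methyl group and the changed group.

The geometries come from B3LYP-D3(BJ)/def2-SVP for both kinds of energy, the harmonic frequencies from the same level; the two barriers have the same kind of zero: the separated molecules; the barriers are given at B3LYP-D3(BJ)/def2-SVP, in the gas phase, all of them; a gap is called only where it is larger than 1.0 kcal/mol; a free energy here means 298.15 K and an ideal gas at 1 atm for every molecule; from two separated molecules a barrier in free energy also counts the free motion that is lost when the two move as one at the saddle point, which the electronic energy leaves out.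

The barriers in electronic energy are 28.1 kcal/mol for the tert-butoxy member and 25.1 kcal/mol for the cyanomethyl member: the cyanomethyl member has the lower barrier, by 3.0 kcal/mol.

In free energy the calculation gives 40.8 kcal/mol for the tert-butoxy member and 37.1 kcal/mol for the cyanomethyl member; the cyanomethyl member's is the lower by 3.7 kcal/mol.

Between electronic energy and free energy the two barriers move by +12.7 kcal/mol (the tert-butoxy member) and +12.0 kcal/mol (the cyanomethyl member); taken as the cyanomethyl member's barrier less the tert-butoxy member's, the gap is -3.0 kcal/mol in electronic energy and -3.7 kcal/mol in free energy, a move of 0.7 kcal/mol.

Across 214 counted pairs of 201 reactions in this class, the same change of the kind of energy moves a barrier by 12.1 kcal/mol in the median and a pair's gap by 0.3 kcal/mol, sizes without sign; eight of ten gaps move by 0.7 kcal/mol or less; the order that is called in electronic energy, in 120 pairs, stands in free energy in 103, is turned round in none and is too close to call in 17; this pair is one of those counted.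

If a further pair of this class is in question, take the gap in electronic energy as the estimate of the gap in free energy, usually to within 0.7 kcal/mol; the barriers themselves move at least twice as far: 12.1 kcal/mol in the median against 0.3 kcal/mol; how true the harmonic treatment is lies outside these numbers.

This pair's own move of the gap, 0.7 kcal/mol, lies within the 0.7 kcal/mol that covers eight cases of ten; and the order stands: the lower barrier is the cyanomethyl member's in electronic energy and in free energy.

How often such an estimate holds was counted on some computed cases of the class; for further cases it may hold less often.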